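The forecaster thought at once of what the six-membered ring would have to give up. I hold that thought and look at the structures myself. The reactant is `Nn1c[n:5][c:1](=[O:3])[cH:6][cH:8]1`. The product is `NN1C=[N:5][CH:8]1[CH:6]=[C:1]=[O:3]`. In the reactant N5 is bonded to the carbonyl carbon C1. In the product N5 is bonded to C8. So C1-N5 breaks and C8-N5 forms. The atoms N5, C1, C6 and C8 make up the ring of four reacting atoms. The product holds a four-membered ring, and C6, C1 and O3 stand outside it as a cumulated chain.

Now the forecaster's argument, step by step. The forecaster reasoned that the reactant would be stabilised by delocalisation over its whole ring. It reasoned that the product would give this up and would pay again for its small ring. The forecaster concluded that the product should lie well above the reactant. From that, the forecaster inferred that the transition state should be late. The forecaster held that the new bond to C8 would have to be advanced before C1 could be released. It expected both partial bonds to be stretched, and it expected the breaking bond to be somewhat longer than the forming one. The forecaster pictured a badly distorted geometry at the saddle point, so it expected a very high barrier.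

That is the forecast. Now I take the geometry. The saddle point shows 1.97 Å for C8-N5 and 1.60 Å for C1-N5 at the transition state. I commit to that and ask how the two compare: C8-N5 at the transition state, 1.97 Å, is longer than C1-N5, 1.60 Å.

Next question: how far has each bond changed? I need a convention: the charges are IAO charges and the bond orders are of Wiberg's kind, in the IAO basis, at B3LYP-D3(BJ)/def2-SVP on the data set's geometries. The calculation gives a C8-N5 bond order of 0.53 at the transition state and a C1-N5 bond order of 0.76. On the share of each change: C8-N5 has made 53% of its change in bond order, and C1-N5 has made 30% of its change in bond order. On the comparison of the two: at the transition state, C8-N5 is further along than C1-N5. For the pair as a whole, on average the two forming and breaking bonds stand at 42% of their change in bond order at the transition state.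

The other three bonds get a quick look. The calculation gives a C8-C6 bond order of 1.41, a C1-C6 bond order of 1.24 and a C1-O3 bond order of 1.81.

Now the energies. One convention holds for them: unless something else is named, an energy here is an electronic energy at B3LYP-D3/TZVP in the gas phase, and a barrier is counted from the reactant as the data set optimised it on its own. The energies are the RGD1 data set's own, at B3LYP-D3/TZVP; the set assigned the saddle point to this reaction with a trained classifier and reports no path followed from it at a DFT level; bond orders and charges are ours, at B3LYP-D3(BJ)/def2-SVP on the data set's geometries. How high is the saddle point? The calculation gives a barrier of 93.2 kcal/mol in electronic energy at B3LYP-D3/TZVP in the gas phase (above the reactant as the data set optimised it on its own). Where does the product stand? The calculation gives a reaction energy of 51.6 kcal/mol in electronic energy at B3LYP-D3/TZVP in the gas phase (between the molecules of the two sides, each as the data set optimised it on its own). For the way back the calculation gives a 41.6 kcal/mol reverse barrier in electronic energy at B3LYP-D3/TZVP in the gas phase (above the product as the data set optimised it on its own).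

I go through the guesses one at a time. On the forming bond: the blind forecast of 1.90 Å for C8-N5 at the transition state came out 0.07 Å too short, which counts as a hit. On the breaking bond: the forecast of 2.05 Å for C1-N5 came out 0.45 Å too long. On the position of the saddle point: the blind forecast that the transition state would be late does not hold: the transition state is central. On the height: the blind forecast of 78.0 kcal/mol for the barrier in electronic energy at B3LYP-D3/TZVP in the gas phase (above the reactant as the data set optimised it on its own) came out 15.2 kcal/mol too low.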